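What has to change in `CN(C)C(=O)[C:7](=[CH2:8])[CH2:1][S:4][C:2]#[N:9]>>CN(C)C(=O)[C:7]([CH2:8][N:9]=[C:2]=[S:4])=[CH2:1]`, and what margin do I keep on a further step like this one?

Start with N9-C8, which forms, and S4-C1, which breaks. The step drawn here, read from left to right, is a [3,3]-sigmatropic rearrangement of an allylic cyanate or thiocyanate to an isocyanate or isothiocyanate. On the left stands an allylic thiocyanate. Its sulfur atom, S4, links the cyano carbon C2 to the methylene carbon C1, and C1 is joined to C7. C7 carries a terminal methylene carbon, C8, through a double bond, and it also bears the carbonyl carbon of a dimethylamide group. C1 and C8 each have two hydrogens, and neither S4 nor N9 has any. N9 is the terminal atom of the cyano group, bonded to C2 alone. On the right stands an allylic isothiocyanate. N9 now links C8 to C2, and S4 is the terminal atom, bonded to C2 alone. C1 has lost its sulfur and has become the terminal methylene carbon on C7. C1-C7 rises to a double bond, C7-C8 drops to a single bond, and C2-S4 rises to a double bond. N9-C2, a triple bond in the reactant, is a double bond in the product.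

Reaction energies are differences between the reactant and the product, each at its lowest located minimum; the geometries come from B3LYP-D3(BJ)/def2-SVP and stay the same at both levels; the comparison is of electronic energies in the gas phase. This step's reaction energy is -11.3 kcal/mol at B3LYP-D3(BJ)/def2-SVP and -2.9 kcal/mol at ωB97M-V/def2-TZVP: a shift of +8.4 kcal/mol. In this class, with 378 steps counted, the shift has a median of +5.6 kcal/mol, eight of ten from +2.3 kcal/mol to +8.8 kcal/mol; among those counted, this step lies inside that span. With a further step of this class in hand, its reaction energy at B3LYP-D3(BJ)/def2-SVP plus 5.6 kcal/mol stands for the one at ωB97M-V/def2-TZVP, usually to within 3.3 kcal/mol (how far the span above reaches from its median); such a margin covers the move from one level to the other and says nothing of the error left at the second. For this step the rule yields -11.3 kcal/mol plus 5.6 kcal/mol, that is -5.7 kcal/mol, where ωB97M-V/def2-TZVP gives -2.9 kcal/mol; 2.8 kcal/mol apart, inside the margin.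

How often such an estimate holds was counted on some computed cases of the class; for further cases it may hold less often.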